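On seeing `C[C:4](=O)[NH:2][C:9](=O)[NH2:7]` beside `C[C:4](=O)[NH2:7]` and `O=[C:9]=[NH:2]`, the forecaster thought of an acetyl group handed from one urea nitrogen to the other in a single step. What has to be known to check such a thought? To begin with, which bonds are in play. C4-N7 forms, N2-C4 breaks and C9-N7 breaks. The atoms C4, N2, C9 and N7 make up a ring of four, and every hydrogen stays on the nitrogen that holds it in the drawn reactant.

How high would the climb be? The forecaster reasoned that a ring this small should be costly to pass through. It thought N7 a poor nucleophile, since its lone pair would be spread into the neighbouring urea carbonyl. It reasoned that C4 would be a weak electrophile, since C4 is an amide carbon bound to a nitrogen that was thought to be conjugated as well. The forecaster held that the isocyanate fragment would bring its stabilisation only toward the end of the change. A costly four-centre shift was therefore what the forecaster expected.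

How long would the changing bonds be at the saddle point? The forecaster reasoned that the new bond to C4 should be partly made yet still stretched, since a weak nucleophile would build tetrahedral character at C4 reluctantly. The forecaster pictured the old bond from N2 to C4 as pulled out from its amide length but still holding. Making and breaking were expected to stand at a like degree of progress, so the forecaster concluded that the transition state would lie in the middle of the path.

What does the geometry say? The calculation gives 1.65 Å for C4-N7 and 1.91 Å for N2-C4 and 1.58 Å for C9-N7 at the transition state. The starting values matter for judging the stretch, and they are N2-C4 at 1.40 Å at the reactant end of the path and C9-N7 at 1.37 Å. Is this point a true saddle? It carries a single imaginary frequency of 368i cm-1, and of the stretching of the three forming and breaking bonds in the imaginary mode, N2-C4 makes up 70%.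

Lengths alone do not tell how far a bond has changed. A convention is needed here: the bond orders are of Wiberg's kind, in the IAO basis and the charges are IAO charges, at B3LYP-D3(BJ)/def2-SVP. By that count C4-N7 has covered 53% of the way to its product bond order at the transition state, and N2-C4 has covered 63% of the way to its product bond order. For the third bond, C9-N7 has covered 37% of the way to its product bond order. Over the set, on average the three forming and breaking bonds stand at 51% of their change in bond order. As for the course of the change, the path has a single stage, and along the path N2-C4 changes before C9-N7.

Now the energy, which needs its own convention: unless something else is named, an energy here is an electronic energy at ωB97M-V/def2-TZVP on geometries from B3LYP-D3(BJ)/def2-SVP in the gas phase, and a barrier is counted from the minimum at the reactant end of the path. The calculation gives a barrier of 48.3 kcal/mol in electronic energy above the minimum at the reactant end of the path at ωB97M-V/def2-TZVP//B3LYP-D3(BJ)/def2-SVP in the gas phase. Across the whole step it gives a reaction energy of 5.5 kcal/mol in electronic energy between the minima at the two ends of the path at ωB97M-V/def2-TZVP//B3LYP-D3(BJ)/def2-SVP in the gas phase.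

What became of each guess? On the height of the climb, the blind forecast of 46.0 kcal/mol for the barrier in electronic energy above the minimum at the reactant end of the path at ωB97M-V/def2-TZVP//B3LYP-D3(BJ)/def2-SVP in the gas phase came out 2.3 kcal/mol too low. On the new bond, the blind forecast of 1.95 Å for C4-N7 at the transition state came out 0.30 Å too long. On the bond being given up at C4, the forecast of 1.85 Å for N2-C4 came out 0.06 Å too short, which counts as a hit. On where the saddle point lies, the blind forecast that the transition state would be central holds: this is a central transition state.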